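The ring of reacting atoms at the saddle point has six members and the shape of a boat, and its atoms can be read off the reaction as drawn: `CS[C:1]([O:2][CH2:9][CH:8]=[CH2:3])=[CH2:6]>>CS[C:1](=[O:2])[CH2:6][CH2:3][CH:8]=[CH2:9]`. The step drawn here, read from left to right, is a Claisen-type [3,3]-sigmatropic rearrangement of an allyl vinyl or allyl aryl ether, sulfide or amine.

The reactant, `[CH2:3]=[CH:8][CH2:9][O:2][C:1](=[CH2:6])SC`, is an open chain. Its central atom is C1, an alkene carbon with three substituents: the methylene end C6, joined to it by a double bond; the ether oxygen O2; and a sulfur atom that bears a methyl group. O2 links C1 to the allyl group. The methylene carbon C9 of that group is bonded to O2 and to the methine carbon C8, and C8 is doubly bonded to the methylene end C3. Along the chain the reacting atoms run C6, C1, O2, C9, C8, C3, and the two ends of this sequence, C6 and C3, each carry two hydrogens. C9 also carries two hydrogens, and C8 carries one.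

The product, `[CH2:9]=[CH:8][CH2:3][CH2:6][C:1](=[O:2])SC`, is a thioester. In it C1 has a double bond to O2, a single bond to C6, and the sulfur atom with its methyl group. From C6 the chain runs through C3 to C8 and ends in a double bond between C8 and C9.

Reading the two structures against each other gives the changes. The new bond C6-C3 forms between the two methylene ends, and O2-C9 breaks, which separates the allyl carbon from the oxygen. The other four bonds of the six-atom sequence change their order: C1-O2 rises to a double bond, C9-C8 rises to a double bond, C6-C1 drops to a single bond, and C8-C3 drops to a single bond. Each reacting carbon keeps the hydrogens it has in the reactant.

The methylsulfanyl group on C1 is the one substituent other than hydrogen on the carbons of the sequence, and its sulfur atom stands outside the reacting atoms. C1 and O2 are thus the two atoms that become the thioester carbonyl group. The allyl unit of C9, C8 and C3 is attached through C9 in the reactant and through C3 in the product.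

At B3LYP-D3(BJ)/def2-SVP in the gas phase: electronic energies, counted from the minimum at the reactant end of the path; a bond's progress is the share made of its change in Wiberg bond order between the path's two ends. The step has a barrier of 21.2 kcal/mol and a reaction energy of -33.0 kcal/mol. The saddle point in numbers: C6-C3 2.52 Å (bond order 0.25) and O2-C9 1.91 Å (bond order 0.45). On the mean the two forming and breaking bonds have come 39% of their way at the saddle point; the 2,117 steps of its class computed alike show a median of 44%, eight of ten between 37% and 54%: this step lies inside that span. These steps split at their median reaction energy, -16.3 kcal/mol: the more downhill half has its saddle points at a median of 41%, the other half at 46%: in this class the bonds have come less far at the saddle points of the more downhill steps; this step is of the more downhill half. Three classes, computed alike and ordered by their median reaction energies, each with that median and, behind it, the median of how far the bonds have come at its saddle points: 274 steps of the kind a retro-Diels-Alder loss of dinitrogen from a 3,6-dihydropyridazine to a diene: -31.5 kcal/mol, 38%; this step's own class, 2,117 steps: -16.3 kcal/mol, 44%; 408 steps of the kind a cheletropic loss of sulfur dioxide from a 3-sulfolene to a diene: +1.1 kcal/mol, 54%. Eight of ten or more of the steps of this step's class keep within 10 points of its median; allow for as much on a next step of the class; less far the more downhill that next step is. At the more reliable ωB97M-V/def2-TZVP the median reaction energy for the cheletropic loss of sulfur dioxide from a 3-sulfolene to a diene would be about +14 kcal/mol in place of +1.1 kcal/mol.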